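`Cl/[CH:4]=[CH:7]/[CH:6]=[CH2:1].N#CCOC(=O)[CH:8]=[CH2:5]>>N#CCOC(=O)[C@H:8]1[C@H:4](Cl)[CH:7]=[CH:6][CH2:1][CH2:5]1`

`C/[CH:4]=[CH:7]/[CH:6]=[CH2:1].N#CCOC(=O)[CH:8]=[CH2:5]>>C[C@H:4]1[CH:7]=[CH:6][CH2:1][CH2:5][C@@H:8]1C(=O)OCC#N`

As drawn, from left to right, either reaction is a Diels-Alder reaction.

Both reactions share one partner, the cyanomethyl ester of acrylic acid. Its C5-C8 double bond has the ester group on C8 and a methylene end at C5, and the cyano group stands beyond the ester oxygen, outside the reacting atoms. Both also share a four-carbon diene chain, C4, C7, C6 and C1, with double bonds at C7-C4 and C1-C6 and a methylene end at C1. In the chloro member and the methyl member alike, two bonds form: C1-C5 and C4-C8. C1-C6, C7-C4 and C5-C8 each drop to a single bond, and C6-C7 rises to a double bond. The one group that is changed stands on C4: a chlorine atom in the chloro member, a methyl group in the methyl member. C4 is itself a reacting atom, and the new bond C4-C8 forms there, so the changed group sits directly on an atom that gains a bond. Each product is a cyclohexene, a ring of six carbon atoms, C1, C5, C8, C4, C7 and C6, with its double bond at C6-C7. The ester group on C8 and the changed group on C4 are ring neighbours, and both carbons are drawn as stereocentres.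

Gaps of 1.0 kcal/mol or less are left uncalled; the numbers compared are electronic energies in the gas phase; both levels are asked on one set of geometries, optimised at B3LYP-D3(BJ)/def2-SVP; both members' barriers are counted from the separated molecules. The members are compared by their exo transition states, and the endo ones are left out.

At B3LYP-D3(BJ)/def2-SVP, the chloro member has a barrier of 7.5 kcal/mol and the methyl member one of 6.1 kcal/mol; the methyl member's is the lower by 1.4 kcal/mol.

The chloro member's barrier stands at 12.0 kcal/mol and the methyl member's at 10.5 kcal/mol at B3LYP-D3(BJ)/def2-TZVP, a gap of 1.5 kcal/mol with the methyl member as the lower.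

The barriers move by +4.5 kcal/mol for the chloro member and by +4.4 kcal/mol for the methyl member between B3LYP-D3(BJ)/def2-SVP and B3LYP-D3(BJ)/def2-TZVP; the gap between the two, counted as the methyl member's barrier less the chloro member's, changes from -1.4 kcal/mol to -1.5 kcal/mol, by 0.1 kcal/mol.

Among 3,505 counted pairs that 3,749 reactions of the class form, 4.1 kcal/mol is the median size of a barrier's move and 0.3 kcal/mol that of a gap's; eight of ten gaps move by 0.7 kcal/mol or less; the order that is called at B3LYP-D3(BJ)/def2-SVP, in 2,051 pairs, stands at B3LYP-D3(BJ)/def2-TZVP in 1,809, is turned round in 2 and is too close to call in 240; this pair is one of those counted.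

As for a further pair of this class, the estimate of the gap at B3LYP-D3(BJ)/def2-TZVP is the gap at B3LYP-D3(BJ)/def2-SVP, to within 0.7 kcal/mol in eight cases of ten; a single barrier is another matter: its median move, 4.1 kcal/mol, is at least twice the gap's, 0.3 kcal/mol; these numbers are on the change of level alone, not on how true either level is.

This pair's gap moves by 0.1 kcal/mol, within the 0.7 kcal/mol that eight of ten keep; the pair's order holds: the methyl member has the lower barrier at B3LYP-D3(BJ)/def2-SVP and at B3LYP-D3(BJ)/def2-TZVP.

How often such an estimate holds was counted on some computed cases of the class; for further cases it may hold less often.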